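Student: In `Cc1cc[c:8]([CH3:5])[nH:2]1`, what happens along the path when a hydrogen of one methyl group moves over to the ring nitrogen?

Tutor: Look at the ring of four atoms in which the bonds change: N2, C8, C5 and H5. N2 is the ring nitrogen and already carries one hydrogen. C8 is the ring carbon next to it, C5 is the methyl carbon attached to C8, and H5 is one of the hydrogens on C5. With the labels written in, the reaction is `Cc1cc[c:8]([CH3:5])[nH:2]1>>C[C-]1C=C[C:8](=[CH2:5])[NH2+:2]1`. Reading the two drawings side by side, C5-H5 breaks and N2-H5 forms. C8-C5 rises to a double bond, so the methyl group ends as a methylene end outside the ring. The nitrogen of `C=C1C=C[C-](C)[NH2+]1` bears two hydrogens and a positive formal charge, and the negative formal charge is drawn on the ring carbon that holds the other methyl group.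

Three questions are open. Do the bonds change in one go or in separate episodes? Where on the path does the transition state lie? How high is the barrier?

Two conventions are needed for the walk. For the bonds, the bond orders are of Wiberg's kind, in the IAO basis. For the energies, what follows is electronic energy at B3LYP-D3(BJ)/def2-SVP in the gas phase wherever nothing else is named, with each barrier counted from the minimum at the reactant end of the path.

On the overall shape, the calculation finds that along the path the bonds change in one stage.

Now follow H5 from the reactant end. The thing to watch is how H5 stands between the carbon it leaves and the nitrogen it goes to. The calculation gives a point in the middle region: at 48% of the stretch of the path in which the bonds change the electronic energy at B3LYP-D3(BJ)/def2-SVP in the gas phase is 96.0 kcal/mol above the minimum at the reactant end of the path, with N2-H5 at 1.35 Å (bond order 0.31), C5-H5 at 1.56 Å (0.48).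

For each of the two bonds to H5 there is also a midpoint of its own change. According to the calculation, C5-H5 reaches half of its change at 49% of the stretch of the path in which the bonds change, and N2-H5 reaches half of its change at 59% of that stretch.

Where is the top? The calculation finds that the transition state comes at 62% of that stretch. As a description of that place, judged by how far the bond changes have come, the transition state is late.

Next look toward the product end, again at the two distances from H5 and at the energy there. The calculation shows that at 93% of the stretch of the path in which the bonds change the electronic energy at B3LYP-D3(BJ)/def2-SVP in the gas phase is 89.9 kcal/mol above the minimum at the reactant end of the path, with N2-H5 at 1.04 Å (bond order 0.78), C5-H5 at 1.99 Å (0.03).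

That leaves the height of the top itself. For the path just followed, the calculation gives a barrier of 100.4 kcal/mol in electronic energy above the minimum at the reactant end of the path at B3LYP-D3(BJ)/def2-SVP in the gas phase. On the same geometries, the second method gives a barrier of 100.2 kcal/mol in electronic energy above the minimum at the reactant end of the path at ωB97M-V/def2-TZVP//B3LYP-D3(BJ)/def2-SVP in the gas phase.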